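`C/[N:1]=[N+:6](\C)[N-:5]C(=O)C(F)(F)F.C[CH:2]=[CH2:4]>>C[N:1]1[N:6](C)[N:5](C(=O)C(F)(F)F)[CH2:4][C@H:2]1C`

`C/[N:1]=[N+:6](\C)[N-:5]C(=O)C(F)(F)F.C1CC1[CH:2]=[CH2:4]>>C[N:1]1[N:6](C)[N:5](C(=O)C(F)(F)F)[CH2:4][C@H:2]1C1CC1`

One class holds both reactions shown: taken from left to right as drawn, either one is a 1,3-dipolar cycloaddition of an azimine to an alkene.

One change separates the two structures: the group on C2 is methyl in the methyl member and cyclopropyl in the cyclopropyl member. The left-hand side of each member holds the same azimine, a chain of three nitrogens in the order N1, N6, N5. N1 and N6 each carry a methyl group, and N5 carries a trifluoroacetyl group. N6 has the formal plus charge, N5 has the formal minus charge, and N1-N6 is drawn double. Beside the azimine stands the alkene, with C2-C4 drawn double and C4 a methylene end: propene in the methyl member, vinylcyclopropane in the cyclopropyl member.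

The right-hand side of each member is one molecule, built on a five-membered ring of N1, N6, N5, C4 and C2, with no formal charges. Two bonds are new in both members: N1-C2 forms and N5-C4 forms. Nothing breaks outright: N1-N6 drops to a single bond, and C2-C4 drops to a single bond.

The changed group sits directly on C2 on both sides, an atom whose bonds change. On the left C2 is an alkene carbon; on the right it is a ring carbon bonded to N1 and C4. The cyclopropyl ring is joined to C2 through one of its three carbons.

Reactants and products keep their gas-phase structures, and the solvent model is applied to these in a single-point calculation; the reaction energies compared are electronic ones, from the single level B3LYP-D3(BJ)/def2-SVP; which member has the lower, that is the more negative, reaction energy is said only for differences above 1.0 kcal/mol; right-hand side less left-hand side, taken between the separate, relaxed molecules of the two sides: that is either member's reaction energy.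

In the gas phase the reaction energy of the methyl member is -44.8 kcal/mol and that of the cyclopropyl member -42.8 kcal/mol; the methyl member's reaction energy is the lower of the two, by 2.0 kcal/mol.

The methyl member has a reaction energy of -41.6 kcal/mol in a conductor-like polarizable continuum model of toluene, the cyclopropyl member one of -39.2 kcal/mol: a difference of 2.4 kcal/mol, and the methyl member lies lower.

Subtracting the methyl member's reaction energy from the cyclopropyl member's gives the energy of a formal exchange: the cyclopropyl member's reaction forwards, the methyl member's backwards.

On going from the gas phase to the conductor-like model of toluene the reaction energy of the methyl member shifts by +3.2 kcal/mol, the one of the cyclopropyl member by +3.6 kcal/mol; the difference reads +2.0 kcal/mol in the gas phase and +2.4 kcal/mol in the conductor-like model of toluene and so changes by 0.4 kcal/mol.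

The count for this class covers 289 pairs built from 214 reactions: signs aside, the median is 3.3 kcal/mol for a reaction energy's shift and 0.5 kcal/mol for a difference's change, and 0.9 kcal/mol bounds the change in eight pairs out of ten; for the 224 pairs that can be ranked in the gas phase, the ranking in the conductor-like model of toluene is the same in 207, reversed in none and too close to call in 17; this pair was itself counted.

Given a further pair from this class, no correction is applied: the difference in the gas phase is taken over in the conductor-like model of toluene, and eight times out of ten that misses by 0.9 kcal/mol or less; the lower member stays the lower in 207 of 224 pairs that can be ranked; single reaction energies are shifted at least twice as much, 3.3 kcal/mol against 0.5 kcal/mol in the median; the counts compare one setting with the other and give no verdict on the continuum model.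

In this pair the difference changes by 0.4 kcal/mol, within the rule's 0.9 kcal/mol; the methyl member stays the lower member, in the gas phase and in the conductor-like model of toluene.

How often such an estimate holds was counted on some computed cases of the class; for further cases it may hold less often.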